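`N#CC[N:4]=[N+:2]=[N-:6].c1csc([C:1]#[CH:7])c1`

At the saddle point of this cycloaddition the reacting atoms form a ring of five atoms: N4, N2 and N6 of the azide, C1 and C7 of the alkyne. The azide is `N#CC[N:4]=[N+:2]=[N-:6]`. Its nitrogen N4 bears the cyanomethyl group, and N6 is the free end of the chain of three nitrogen atoms. The alkyne is `c1csc([C:1]#[CH:7])c1`. Here C1 is bonded to the thiophene ring, and C7 is the end that bears hydrogen. Two bonds form in the step. N4-C1 is a new bond between the substituted nitrogen and the substituted carbon, and N6-C7 closes between the two remaining ends. The product is the triazole `N#CC[n:4]1[n:2][n:6][cH:7][c:1]1-c1cccs1`, in which the cyanomethyl group on N4 and the thienyl group on C1 stand on neighbouring ring atoms.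

All stationary points of this case, the saddle point and the minima on both sides, were optimised at B3LYP-D3(BJ)/def2-SVP in the gas phase. Every other level discussed below is a single point on those structures. A word on convention is needed at this stage: energies are given in electronic energy at B3LYP-D3(BJ)/def2-SVP in the gas phase, unless something else is named, and a barrier is counted from the separated molecules.

What is open is a matter of size. How high is the barrier at the level of the optimisation, and what does each of the five other levels do to that number? The case shows these six levels for this one saddle point, and no verdict among them is offered.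

The shifts are taken up at the outset, with the other hybrid in the same basis set as the opening entry: set against B3LYP-D3(BJ)/def2-SVP, PBE0-D3(BJ)/def2-SVP//B3LYP-D3(BJ)/def2-SVP moves the barrier, counted from the separated molecules, by 0.0 kcal/mol, which counts as about the same, both in electronic energy in the gas phase. For the Minnesota level, set against B3LYP-D3(BJ)/def2-SVP, M06-2X/6-311+G(d,p)//B3LYP-D3(BJ)/def2-SVP raises the barrier, counted from the separated molecules, by 6.0 kcal/mol, both in electronic energy in the gas phase. Three levels remain, which share one range-separated functional and differ in basis set. For the one in the basis set of the optimisation, set against B3LYP-D3(BJ)/def2-SVP, ωB97X-D/def2-SVP//B3LYP-D3(BJ)/def2-SVP raises the barrier, counted from the separated molecules, by 4.3 kcal/mol, both in electronic energy in the gas phase. With the Pople-type basis set, set against B3LYP-D3(BJ)/def2-SVP, ωB97X-D/6-311+G(d,p)//B3LYP-D3(BJ)/def2-SVP raises the barrier, counted from the separated molecules, by 5.9 kcal/mol, both in electronic energy in the gas phase. With the triple-zeta basis set, set against B3LYP-D3(BJ)/def2-SVP, ωB97X-D/def2-TZVP//B3LYP-D3(BJ)/def2-SVP raises the barrier, counted from the separated molecules, by 8.6 kcal/mol, both in electronic energy in the gas phase.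

The barriers themselves can now be set side by side: with the saddle point and the minima on both sides kept as optimised at B3LYP-D3(BJ)/def2-SVP, the barrier in electronic energy above the separated molecules in the gas phase comes to 11.8 kcal/mol at B3LYP-D3(BJ)/def2-SVP, 17.8 kcal/mol at M06-2X/6-311+G(d,p), 11.8 kcal/mol at PBE0-D3(BJ)/def2-SVP, 17.7 kcal/mol at ωB97X-D/6-311+G(d,p), 16.1 kcal/mol at ωB97X-D/def2-SVP and 20.4 kcal/mol at ωB97X-D/def2-TZVP.

There remains the question of what the ring closure releases. At the level of the optimisation the calculation finds a reaction energy in electronic energy between the separate, relaxed molecules of the two sides at B3LYP-D3(BJ)/def2-SVP in the gas phase that comes to -74.1 kcal/mol. The single point with the other hybrid yields a reaction energy in electronic energy between the separate, relaxed molecules of the two sides at PBE0-D3(BJ)/def2-SVP//B3LYP-D3(BJ)/def2-SVP in the gas phase that comes to -83.4 kcal/mol. The Minnesota level has a reaction energy in electronic energy between the separate, relaxed molecules of the two sides at M06-2X/6-311+G(d,p)//B3LYP-D3(BJ)/def2-SVP in the gas phase that comes to -73.2 kcal/mol. The range-separated series opens with a reaction energy in electronic energy between the separate, relaxed molecules of the two sides at ωB97X-D/def2-SVP//B3LYP-D3(BJ)/def2-SVP in the gas phase that comes to -80.8 kcal/mol. Next in that series stands a reaction energy in electronic energy between the separate, relaxed molecules of the two sides at ωB97X-D/6-311+G(d,p)//B3LYP-D3(BJ)/def2-SVP in the gas phase that comes to -75.0 kcal/mol. The series closes with a reaction energy in electronic energy between the separate, relaxed molecules of the two sides at ωB97X-D/def2-TZVP//B3LYP-D3(BJ)/def2-SVP in the gas phase that comes to -72.7 kcal/mol.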